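`C[c:8]1[n:11][n:5][cH:7][n:3][n:10]1.CS[CH:6]=[CH2:9]`

What does a methylthio group on C6 do to the addition of an alkene across C8 and C7 of a methyl-substituted ring of two carbons and four nitrogens?

The single change is one group on C6: the hydrogen member carries a hydrogen there, the methylthio member a methylthio group, with its sulfur bonded directly to C6. The methylthio reaction is drawn as `C[c:8]1[n:11][n:5][cH:7][n:3][n:10]1.CS[CH:6]=[CH2:9]>>CS[C@H:6]1[C@:8]2(C)[N:11]=[N:5][C@@H:7]([N:3]=[N:10]2)[CH2:9]1`, and the hydrogen member has `[CH2:6]=[CH2:9]` as its partner. The ring runs C8, N11, N5, C7, N3, N10; C8 bears the methyl group and C7 a hydrogen. Two bonds form, C8-C6 and C7-C9, while C6-C9 drops to a single bond. C8 and C7 end up as bridgeheads, joined by three bridges of two atoms each. The varied group thus sits on an atom that gains a bond. How high is the barrier with the group in place? What happens at each of the two new bonds in the transition state?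

Barriers come next. Barriers are counted from the separated molecules; unless something else is named they are given in electronic energy, in the gas phase, at ωB97M-V/def2-TZVP//B3LYP-D3(BJ)/def2-SVP. In the calculation, going from the hydrogen member to the methylthio member raises the barrier in electronic energy above the separated molecules at ωB97M-V/def2-TZVP//B3LYP-D3(BJ)/def2-SVP in the gas phase by 2.8 kcal/mol, from 12.3 kcal/mol to 15.1 kcal/mol.

Now the transition states. The group stands on C6. The next bond to ask about is C8-C6. How long is it in each member? C8-C6 at the transition state of the methylthio member, 2.40 Å, is longer than that bond at the transition state of the hydrogen member, 2.17 Å. Then comes C7-C9, the bond at the other alkene carbon: C7-C9 at the transition state of the hydrogen member, 2.13 Å, is longer than that bond at the transition state of the methylthio member, 1.95 Å.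

Lengths are one measure, bond orders another. The bond orders are of Wiberg's kind, in the IAO basis, at B3LYP-D3(BJ)/def2-SVP. Which of the two new bonds has come further in each member? At the transition state of the hydrogen member, C7-C9 and C8-C6 are about equally far along, and at the transition state of the methylthio member, C7-C9 is further along than C8-C6. For the two bonds as a pair, the mean share of their change in bond order that the two forming bonds have made at the transition state of the hydrogen member, 37%, and that at the transition state of the methylthio member, 39%, are about the same. How evenly do they change? The synchronicity at the transition state of the hydrogen member, 0.97, is larger than that at the transition state of the methylthio member, 0.68. As for the position on the path, the transition state is early in both members.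

Where does the step end? The reaction energy in electronic energy between the separate, relaxed molecules of the two sides at ωB97M-V/def2-TZVP//B3LYP-D3(BJ)/def2-SVP in the gas phase for the methylthio member, -23.1 kcal/mol, is higher than that for the hydrogen member, -27.8 kcal/mol. A second pair of barriers belongs beside the first: the barrier in electronic energy above the separated molecules at B3LYP-D3(BJ)/def2-SVP in the gas phase for the hydrogen member, 8.6 kcal/mol, and that for the methylthio member, 8.7 kcal/mol, are about the same.

Does the C7-C9 distance go along with the barrier in this pair?

In this pair the lower barrier in electronic energy above the separated molecules at ωB97M-V/def2-TZVP//B3LYP-D3(BJ)/def2-SVP in the gas phase goes with the longer C7-C9 distance at the transition state.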